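`Cn1c2c(cccc2)c2[c:5]([O-:3])c(c3c4c([nH]c3c21)cccc4)C#N.C[CH2:9][Br:2]`

On seeing these structures, the eye goes at once to the oxygen anion O3 on the large fused ring system: `Cn1c2c(cccc2)c2[c:5]([O-:3])c(c3c4c([nH]c3c21)cccc4)C#N.C[CH2:9][Br:2]>>c1cc2c([nH]c3c2c(C#N)[c:5](c2c3n(c3c2cccc3)C)[O:3][CH2:9]C)cc1.[Br-:2]`. The forecaster judged this oxygen a weak nucleophile for an oxyanion. What happens here is a halide displacement at carbon by an aryloxide. As drawn, O3 is bonded to C5, the neighbouring ring carbon bears the cyano group, and C9 is the methylene carbon of the bromoethane, bonded to Br2 and to a methyl group. The bond O3-C9 forms and the bond C9-Br2 breaks; in the product O3 bears the ethyl group and Br2 is a bromide ion.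

The forecaster pictured O3 attacking C9 from the back and bromide leaving on the far side. It reasoned that the charge of the anion was spread into the fused ring system and that the cyano group pulled it further away. The forecaster argued that this charge would have to be concentrated back onto O3 at the saddle point, and that this would cost energy. The methyl group on C9 was thought to add some hindrance. The forecaster concluded that this stabilized anion should face a higher barrier than a plainer aryloxide. It reasoned that the overall reaction would release only a little energy because the stabilized aryloxide would be not much more basic than bromide. The forecaster inferred a transition state fairly central to somewhat late. It expected C9-Br2 to be clearly stretched there and O3-C9 to be clearly longer than in the product.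

The source of both geometries and energies is OrbMol v2, a neural network potential. Throughout what follows, barriers count from the partners' complex, in gas-phase electronic energy, save where noted. How high is the step? The calculation arrives at a barrier that comes to 18.3 kcal/mol. The blind forecast of 21.0 kcal/mol for the barrier ended up 2.7 kcal/mol too high. The path began from a single starting conformer.

Charges and Wiberg bond orders stem from GFN2-xTB. Between the two partners, the substrate has given up charge at the transition state, and the bromoethane has taken up charge at the transition state. The bonding shows O3-C9 with a bond order of 0.33 at the saddle point beside C9-Br2 with a bond order of 0.48. The ring side of the oxygen has C5-O3 with a bond order of 1.34.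

Now the lengths. For the bond that breaks, the reactants show C9-Br2 at 1.97 Å at the path's reactant end. Set beside it is C9-Br2 measuring 2.51 Å at the saddle. The guess of 2.40 Å for C9-Br2 ended up 0.11 Å too short. For the bond that forms, the product shows O3-C9 at 1.45 Å at the product end of the path. Next to it stands O3-C9 measuring 2.01 Å at the saddle. The guess of 2.00 Å for O3-C9 was 0.01 Å too short. The potential was trained to match ωB97M-V/def2-TZVPD.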